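In `CS/[CH:4]=[CH:3]/[CH:8]=[CH2:5].c1coc(C[CH:2]=[O:9])n1>>CS[C@@H:4]1[CH:3]=[CH:8][CH2:5][C@@H:2](Cc2ncco2)[O:9]1` two bonds have to be made, C5-C2 and C4-O9. In the same step C3-C4, C5-C8 and C2-O9 each drop to a single bond, and C8-C3 rises to a double bond. As drawn, from left to right, this step is a hetero-Diels-Alder reaction of a diene with a heterodienophile. Partner A is `[CH2:5]=[CH:8]/[CH:3]=[CH:4]/SC`, which bears C3, C4, C5 and C8, and partner B is `[O:9]=[CH:2]Cc1ncco1`, which bears C2 and O9.

Now look at what sits on the reacting atoms. C4 carries a sulfur with a methyl group on it, while C5 is a methylene end with no substituent. C3 and C8, the inner carbons of partner A, carry only hydrogen. On partner B, C2 is the aldehyde carbon and O9 its oxygen. A methylene links C2 to a five-membered ring holding one oxygen and one nitrogen, attached at the ring carbon between those two atoms. C5 joins C2 and C4 joins O9, so a six-membered ring closes with O9 in it.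

That leaves several open questions for a chemist planning this step. Do the two new bonds form at one pace, or does one run in front? Which partner hands over electrons? What does it cost to bend each partner into shape? How high is the climb, and where does the step end?

Start with the geometry. The optimised saddle point has 1.95 Å for C5-C2 and 2.22 Å for C4-O9 at the transition state. The finished ring has C5-C2 at 1.54 Å at the product end of the path and C4-O9 at 1.43 Å. To judge how far each bond has come, bond orders are the handier measure. The charges are IAO charges and the bond orders are of Wiberg's kind, in the IAO basis, at B3LYP-D3(BJ)/def2-SVP. The saddle point shows a bond order of 0.53 for C5-C2 at the transition state and a bond order of 0.23 for C4-O9. Along the path C5-C2 changes before C4-O9, and C5-C2 has covered 54% of the way to its product bond order at the transition state. By comparison, C4-O9 has covered 25% of the way to its product bond order. The motion across the saddle point tells a matching tale: it has a single imaginary frequency of 518i cm-1, and of the stretching of the two forming bonds in the imaginary mode, C5-C2 makes up 87%. Where does this point lie on the path? The saddle point is early, and the path has a single stage.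

Next, the electrons. Partner A has given up 0.29 e of charge at the transition state, and partner B has taken up 0.29 e of charge at the transition state. O9 itself carries -0.38 e on O9 at the reactant end of the path and -0.51 e on O9 at the transition state. As for the frontier orbitals, the gap from the HOMO of partner B to the LUMO of partner A at B3LYP-D3(BJ)/def2-SVP, 5.8 eV, is larger than the gap from the HOMO of partner A to the LUMO of partner B at B3LYP-D3(BJ)/def2-SVP, 4.6 eV.

That brings us to the energy bill. The level is ωB97M-V/def2-TZVP//B3LYP-D3(BJ)/def2-SVP in the gas phase, the energies are given in electronic energy and a barrier is counted from the separated molecules, unless something else is named. In the calculation, the electronic distortion energy of partner A at B3LYP-D3(BJ)/def2-SVP in the gas phase, 24.2 kcal/mol, is larger than that of partner B, 18.6 kcal/mol. Set against this bending cost comes an electronic interaction energy of -32.8 kcal/mol between the two distorted partners at the transition state at B3LYP-D3(BJ)/def2-SVP in the gas phase. The calculation puts the climb at a barrier of 16.7 kcal/mol in electronic energy above the separated molecules at ωB97M-V/def2-TZVP//B3LYP-D3(BJ)/def2-SVP in the gas phase. The step ends, as computed, with a -32.5 kcal/mol reaction energy in electronic energy between the separate, relaxed molecules of the two sides at ωB97M-V/def2-TZVP//B3LYP-D3(BJ)/def2-SVP in the gas phase.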